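Student: How do I read this step from the drawn structures, and how high is its barrier?

Tutor: Here is the reaction as drawn: `c1cc(CNC(=O)Nc2cc(c(cc2)Cl)Cl)cc2[CH2:9]N(C(=O)c12)[C@H]1CCC(=O)NC1=O.c1ccc2c(c1)C(=O)[N:2]([O:5])C2=O>>C1[C@H](N2[CH:9]c3cc(ccc3C2=O)CNC(=O)Nc2ccc(c(c2)Cl)Cl)C(NC(=O)C1)=O.O=C1c2ccccc2C(=O)[N:2]1[OH:5]`.

In kind, the step is a hydrogen atom transfer to the phthalimide N-oxyl radical.

Look at the groups around the reacting atoms. The substrate has a five-membered lactam ring fused to a benzene ring. C9 is the methylene carbon of that lactam ring. It carries H9 and a second hydrogen, and it is bonded to the lactam nitrogen and to a carbon of the benzene ring. The lactam nitrogen also bears a six-membered imide ring. In the phthalimide oxyl, O5 is bonded only to N2, and N2 is flanked by two carbonyl groups.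

Now the bonds. The H9-O5 bond forms and the C9-H9 bond breaks. In the products, the former H9 sits on O5 and C9 carries one hydrogen.

That leaves three open questions. How long are these two bonds at the saddle point? What happens to the neighbouring N2-O5 bond? How large is the barrier?

The substrate carries a C9-H9 separation of 1.09 Å at the reactant end. The optimised saddle point has lengths of 1.24 Å for H9-O5 and 1.31 Å for C9-H9. On the other side, the hydroxy group of the product has H9-O5 at 0.98 Å at the path's product end.

And what about N2-O5? The oxyl has N2-O5 at 1.25 Å in the path's first minimum, the saddle point has N2-O5 measuring 1.32 Å at the saddle point, and the product has N2-O5 of length 1.36 Å at the end of the path.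

Now we can turn to the energies. For these, counting starts at the partners' complex, in gas-phase free energy (298 K, 1 atm, low modes treated after Grimme). The source of energies and geometries is the neural network potential OrbMol v2. The potential mimics ωB97M-V/def2-TZVPD. Each electronic energy holds a correction from a small network taught on related steps at the potential's target DFT level.

So how high does the barrier lie? The calculation gives an activation barrier of 19.0 kcal/mol. Only one starting conformer and arrangement of the partners was followed.

And how do the two sides compare? For the overall step, the computed value is a reaction energy that comes to -4.5 kcal/mol, between the minima at either end, the products lying together as one complex. The drawing leaves out a hydrogen bond from the former H9 to a carbonyl oxygen, present at the end. The correction enters the electronic energy only, and the thermal terms are the potential's own.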